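Look at the reactant `[H]/[N:7]=[N:4]\[C:3](C)=[C:1](O)[OH:5]` before anything else. C3 carries a methyl group and is double-bonded to C1, and C1 bears two hydroxyl groups, one of them O5 with its hydrogen H5. On the other side of C3 sits N4, double-bonded to the terminal N7, which has one hydrogen of its own. Now look at the product `C/[C:3](=[N:4]/[NH2:7])[C:1](O)=[O:5]`. What has moved? Only H5. The bond O5-H5 breaks and the bond N7-H5 forms.

The rest is a shuffle of double bonds along the chain between the two ends. C1-O5 rises to a double bond, so C1 ends up as the carbon of a carboxylic acid group. C1-C3 drops to a single bond. C3-N4 rises to a double bond. N4-N7 drops to a single bond, and N7 now holds two hydrogens. Count the atoms that take part: H5, O5, C1, C3, N4, N7. At the saddle point these reacting atoms form a ring of six atoms.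

You now need an energy, and an energy needs a convention: the level is B3LYP-D3(BJ)/def2-SVP in the gas phase and the energies are given in electronic energy, unless something else is named; a barrier is counted from the minimum at the reactant end of the path. The saddle point and the minima on both sides of it were optimised at that level, and every other level is a single point on those structures.

Here are the questions for today. How high is the barrier for this hydrogen shift? What does each of the other levels make of it? And what do they say about the energy of the whole step?

Take the barriers to begin with: with the saddle point and the minima on both sides kept as optimised at B3LYP-D3(BJ)/def2-SVP, the barrier in electronic energy above the minimum at the reactant end of the path in the gas phase comes to 11.7 kcal/mol at B3LYP-D3(BJ)/def2-SVP, 16.1 kcal/mol at M06-2X/def2-TZVP and 14.9 kcal/mol at ωB97M-V/def2-TZVP.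

Next, the reaction energies, in the same order of levels. For the geometry's own level the calculation gives a reaction energy in electronic energy between the minima at the two ends of the path at B3LYP-D3(BJ)/def2-SVP in the gas phase that comes to -44.3 kcal/mol. Then you get a reaction energy in electronic energy between the minima at the two ends of the path at M06-2X/def2-TZVP//B3LYP-D3(BJ)/def2-SVP in the gas phase that comes to -39.5 kcal/mol. The third value the calculation gives is a reaction energy in electronic energy between the minima at the two ends of the path at ωB97M-V/def2-TZVP//B3LYP-D3(BJ)/def2-SVP in the gas phase that comes to -40.9 kcal/mol.

How much does the barrier move when you change the level? The calculation shows that in electronic energy in the gas phase, the change from B3LYP-D3(BJ)/def2-SVP to M06-2X/def2-TZVP//B3LYP-D3(BJ)/def2-SVP raises the barrier, counted from the minimum at the reactant end of the path, by 4.4 kcal/mol. For the remaining level it shows that in electronic energy in the gas phase, the change from B3LYP-D3(BJ)/def2-SVP to ωB97M-V/def2-TZVP//B3LYP-D3(BJ)/def2-SVP raises the barrier, counted from the minimum at the reactant end of the path, by 3.2 kcal/mol.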